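Student: What barrier does this step have in two kinds of calculation, and what do I allow for on a next step like it?

Tutor: Read the groups off the reaction as drawn, `C=[CH:2]C.[H]/N=[C:6](/C)[N:1](C)N>>C[NH:1]N.[H]/N=[C:6](/C)[C:2](=C)C`: C2 carries a methyl group and a doubly bonded methylene end, and C6 carries a methyl group and a doubly bonded imine nitrogen. This step is classed by the bonds that change in it: a carbon-carbon bond forms, a hydrogen-nitrogen bond forms, a carbon-hydrogen bond breaks and a carbon-nitrogen bond breaks; the other members are steps that start from two molecules, taken from a public data set and computed anew, that share this pattern. The class takes in which changing bonds share an atom and leaves out all else in a structure; in size the members go up to 10 non-hydrogen atoms. One molecule, `C=[CH:2]C`, is propene, with C2 as its middle carbon and H2 as the hydrogen on that carbon. The other, `[H]/N=[C:6](/C)[N:1](C)N`, joins C6 by a single bond to N1, and N1 bears a methyl group and an amino group, while the imine nitrogen on C6 bears one hydrogen. N1 has no hydrogen of its own as drawn, and C6 has none either. C2-H2 breaks and N1-C6 breaks. At the saddle point the reacting atoms C2, H2, N1 and C6 form a ring of four atoms. C6-C2 forms and gives `[H]/N=[C:6](/C)[C:2](=C)C`, in which C2 bears C6 where H2 stood. N1-H2 forms and gives `C[NH:1]N`, in which N1 bears the former H2 where C6 stood.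

Gas phase, electronic energies, barriers from the separated molecules; the geometries come from B3LYP-D3(BJ)/def2-SVP. From B3LYP-D3(BJ)/def2-SVP to ωB97M-V/def2-TZVP this step's barrier goes from 74.4 kcal/mol to 78.0 kcal/mol: by +3.6 kcal/mol. The class's own record, 130 steps computed alike: a median move of +4.6 kcal/mol, eight of ten from +3.1 kcal/mol to +6.4 kcal/mol: this step lies inside that span. For a next step of this class computed alike, add the class's median to its barrier at B3LYP-D3(BJ)/def2-SVP and allow 1.8 kcal/mol either way for the barrier at ωB97M-V/def2-TZVP: of the steps counted, eight of ten or more bear that out. This step's own barriers, 74.4 kcal/mol at B3LYP-D3(BJ)/def2-SVP and 78.0 kcal/mol at ωB97M-V/def2-TZVP, differ by 3.6 kcal/mol; the class's median added gives a sum of 79.0 kcal/mol, 1.0 kcal/mol away: within the allowance. This step is itself among the 130 steps counted.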